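Look at the board, class: `Cl[C:1]#[N+:2][O-:6].CC[C:8]#[C:5]C>>CC[c:8]1[c:1](Cl)[n:2][o:6][c:5]1C`. Partner A is `[O-:6][N+:2]#[C:1]Cl`, which bears C1, N2 and O6, and partner B is `C[C:5]#[C:8]CC`, which bears C5 and C8. Start with what sits on the reacting atoms. C1 carries a chlorine atom and a triple bond to N2; N2 has a formal plus charge, and O6, attached to it, has a formal minus charge. In partner B, C8 and C5 share a triple bond, C8 carries an ethyl group and C5 a methyl group. Now read the product side. C1 has a new bond to C8, O6 has a new bond to C5, and the chlorine atom and the ethyl and methyl groups stay on their atoms. So C1, N2, O6, C5 and C8 close up into a ring of five atoms. Two bonds form, C1-C8 and O6-C5.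

The step drawn here, read from left to right, is a 1,3-dipolar cycloaddition of a nitrile oxide to an alkyne.

That leaves you with questions the drawing cannot answer. How long are the new contacts at the transition state? How far has each bond come there? Which partner gives electrons? What does it cost to bend each partner into shape? And how high is the barrier?

Take the geometry. The optimised transition state has 2.31 Å for C1-C8 and 2.46 Å for O6-C5 at the transition state, with the reacting atoms in a ring of five. Set beside these, the path ends with a C1-C8 distance of 1.43 Å at the product end of the path and an O6-C5 distance of 1.36 Å.

How far along is that in terms of bonding? For the next figures, the bond orders are of Wiberg's kind, in the IAO basis and the charges are IAO charges, at B3LYP-D3(BJ)/def2-SVP. The bond order of C1-C8 at the transition state, 0.22, is larger than that of O6-C5, 0.15. On average the two forming bonds stand at 16% of their change in bond order at the transition state, and the transition state is early. The path has a single stage.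

Which partner gives electrons? Partner B has given up 0.06 e of charge at the transition state, and partner A has taken up 0.06 e of charge at the transition state.

Now the energies, and a convention for them: energies are given in electronic energy at ωB97M-V/def2-TZVP//B3LYP-D3(BJ)/def2-SVP in the gas phase and a barrier is counted from the separated molecules, unless something else is named. What does the bending cost? The electronic distortion energy of partner B at B3LYP-D3(BJ)/def2-SVP in the gas phase, 5.8 kcal/mol, is smaller than that of partner A, 13.1 kcal/mol. Once bent, the two partners meet with an electronic interaction energy of -12.1 kcal/mol between the two distorted partners at the transition state at B3LYP-D3(BJ)/def2-SVP in the gas phase. How high is the climb, then? The calculation arrives at a barrier that comes to 11.5 kcal/mol in electronic energy above the separated molecules at ωB97M-V/def2-TZVP//B3LYP-D3(BJ)/def2-SVP in the gas phase. And where does the step end? At `CCc1c(Cl)noc1C`, with a -95.6 kcal/mol reaction energy in electronic energy between the separate, relaxed molecules of the two sides at ωB97M-V/def2-TZVP//B3LYP-D3(BJ)/def2-SVP in the gas phase.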